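Start with the drawing, `CN(C)C(=O)[C:4]([CH:3]=[CH2:9])=[CH2:6].FC(F)[CH:1]=[O:2]>>CN(C)C(=O)[C:4]1=[CH:3][CH2:9][O:2][C@H:1](C(F)F)[CH2:6]1`, and look at what sits on the reacting atoms. On the left you have a chain of four carbons, C6, C4, C3 and C9, with double bonds C6-C4 and C3-C9. C6 and C9 are its two methylene ends. C4 carries the dimethylamide group, so that group stands right next to C6. The partner is an aldehyde: C1 is double-bonded to O2 and carries the difluoromethyl group and one hydrogen. Which bonds must change? C6-C1 forms and C9-O2 forms, and a ring of six atoms closes. C6-C4, C3-C9 and C1-O2 each drop to a single bond, and C4-C3 rises to a double bond.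

The step drawn here, read from left to right, is a hetero-Diels-Alder reaction of a diene with a heterodienophile.

Two questions are open now. How high is the barrier of this step? And what happens to that number when you change the kind of energy you quote?

As a convention for what comes, unless something else is named, barriers are counted from the separated molecules and given in electronic energy, in the gas phase, at ωB97M-V/def2-TZVP//B3LYP-D3(BJ)/def2-SVP. The calculation gives a barrier of 17.1 kcal/mol in electronic energy above the separated molecules at ωB97M-V/def2-TZVP//B3LYP-D3(BJ)/def2-SVP in the gas phase. What about zero-point energy? The saddle point then stands at a barrier of 19.3 kcal/mol in electronic energy with zero-point energy above the separated molecules at ωB97M-V/def2-TZVP//B3LYP-D3(BJ)/def2-SVP in the gas phase.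

The enthalpy of activation is the enthalpy of the transition state minus that of the separated molecules, with thermal motion and the pressure-volume term included alongside the electronic and zero-point energy. Here the step has a barrier of 18.3 kcal/mol in enthalpy above the separated molecules at ωB97M-V/def2-TZVP//B3LYP-D3(BJ)/def2-SVP in the gas phase.

And free energy? You now quote a barrier of 33.4 kcal/mol in free energy (harmonic, 1 atm) above the separated molecules at ωB97M-V/def2-TZVP//B3LYP-D3(BJ)/def2-SVP in the gas phase. Change the treatment of the low modes and you arrive at a barrier of 33.8 kcal/mol in free energy (low modes after Grimme, 1 atm) above the separated molecules at ωB97M-V/def2-TZVP//B3LYP-D3(BJ)/def2-SVP in the gas phase. What does the standard state do? Take the harmonic treatment once more and you read a barrier of 31.5 kcal/mol in free energy (harmonic, 1 M) above the separated molecules at ωB97M-V/def2-TZVP//B3LYP-D3(BJ)/def2-SVP in the gas phase. With the other low-mode treatment, the same change of standard state brings you to a barrier of 31.9 kcal/mol in free energy (low modes after Grimme, 1 M) above the separated molecules at ωB97M-V/def2-TZVP//B3LYP-D3(BJ)/def2-SVP in the gas phase.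

Where does the step lead? The step shows a reaction energy of -26.7 kcal/mol in electronic energy between the minima at the two ends of the path at B3LYP-D3(BJ)/def2-SVP in the gas phase. It also has a reaction energy of -29.2 kcal/mol in electronic energy between the minima at the two ends of the path at ωB97M-V/def2-TZVP//B3LYP-D3(BJ)/def2-SVP in the gas phase.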